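Two bonds have to break in `O=[c:7]1[o:5][c:9](-c2ncco2)[n:3][s:1]1>>O=[C:7]=[O:5].c1coc([C:9]#[N+:3][S-:1])n1`: C9-O5 and S1-C7. The drawing marks no new bond between atoms. I read the five-membered ring: S1, N3, C9, O5, C7, closed back to S1. Cutting C9-O5 and S1-C7 splits this ring into two pieces. C7 leaves with O5 and its outer oxygen, and C7-O5 rises to a double bond. N3 stays on C9 and S1 stays on N3. C9-N3 is drawn triple on the right, with a formal plus on N3 and a formal minus on S1. The second ring, on C9, keeps all its bonds.

The step drawn here, read from left to right, is a loss of carbon dioxide from a 1,3,4-oxathiazol-2-one to a nitrile sulfide.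

So I have my two ends. How high is the saddle point between them? How far does that height move when I change the kind of energy? Where does the step land?

I need a convention now. What follows is electronic energy at ωB97M-V/def2-TZVP on geometries from B3LYP-D3(BJ)/def2-SVP in the gas phase wherever nothing else is named, with each barrier counted from the reactant at its lowest located minimum. I begin with a barrier of 45.7 kcal/mol in electronic energy above the reactant at its lowest located minimum at ωB97M-V/def2-TZVP//B3LYP-D3(BJ)/def2-SVP in the gas phase. That is my reference, and I go through the kinds one at a time. Zero-point energy comes next, and I write down a barrier of 43.5 kcal/mol in electronic energy with zero-point energy above the reactant at its lowest located minimum at ωB97M-V/def2-TZVP//B3LYP-D3(BJ)/def2-SVP in the gas phase. Enthalpy is the next kind, and it brings a barrier of 44.0 kcal/mol in enthalpy above the reactant at its lowest located minimum at ωB97M-V/def2-TZVP//B3LYP-D3(BJ)/def2-SVP in the gas phase. For free energy I take a barrier of 42.3 kcal/mol in free energy (harmonic, 1 atm) above the reactant at its lowest located minimum at ωB97M-V/def2-TZVP//B3LYP-D3(BJ)/def2-SVP in the gas phase.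

The treatment after Grimme gives each vibration an entropy between that of a harmonic oscillator and that of a free rotor, the softer the vibration the closer to the rotor, while zero-point energy and enthalpy stay harmonic. With that treatment I note a barrier of 42.7 kcal/mol in free energy (low modes after Grimme, 1 atm) above the reactant at its lowest located minimum at ωB97M-V/def2-TZVP//B3LYP-D3(BJ)/def2-SVP in the gas phase.

The standard state is the last switch. In the harmonic treatment I have a barrier of 42.3 kcal/mol in free energy (harmonic, 1 M) above the reactant at its lowest located minimum at ωB97M-V/def2-TZVP//B3LYP-D3(BJ)/def2-SVP in the gas phase. With the low modes after Grimme I have a barrier of 42.7 kcal/mol in free energy (low modes after Grimme, 1 M) above the reactant at its lowest located minimum at ωB97M-V/def2-TZVP//B3LYP-D3(BJ)/def2-SVP in the gas phase.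

That leaves the end of the path, carbon dioxide `O=C=O` and the nitrile sulfide `[S-][N+]#Cc1ncco1`. I get a reaction energy in electronic energy between the minima at the two ends of the path at ωB97M-V/def2-TZVP//B3LYP-D3(BJ)/def2-SVP in the gas phase that comes to 18.1 kcal/mol. I also have a reaction energy in electronic energy between the minima at the two ends of the path at B3LYP-D3(BJ)/def2-SVP in the gas phase that comes to 7.9 kcal/mol.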